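`CC(=O)[CH:6]=[N+:5]=[N-:9].CS/[CH:7]=[CH:2]/C`

Notes to self on the ring of five atoms where everything happens: C6, N5, N9, C7, C2. Three of them come from `CC(=O)[CH:6]=[N+:5]=[N-:9]`, where C6 carries a hydrogen and the acetyl group, N5 is the middle nitrogen with the formal positive charge, and N9 is the terminal nitrogen with the formal negative charge. The other two come from `CS/[CH:7]=[CH:2]/C`, where C7 bears the methylthio group and C2 bears a methyl group, the two substituents trans across the double bond. The product is `CS[C@@H:7]1[N:9]=[N:5][C@@H:6](C(C)=O)[C@H:2]1C`.

Reading the drawn structures: C6-C2 forms and N9-C7 forms, and these two close the ring. C6-N5 drops to a single bond. C2-C7 drops to a single bond. The two nitrogens stay joined and end up as the double bond of the new ring. The acetyl-bearing carbon is attached to the methyl-bearing carbon, and the terminal nitrogen is attached to the sulfur-bearing carbon. All three new ring carbons are stereocentres in the product. In the transition state geometry, the carbonyl of the acetyl group is s-trans to the C6-N5 bond.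

Questions I want answered as I walk the path. How many stages does the path have? Where on it does the transition state lie? How long are the two forming bonds at a point on the way up and at a point close to the product end? How high is the barrier?

Conventions, so I do not trip over them later: bond orders are Wiberg bond orders in the IAO basis and charges are IAO charges. Also, unless something else is named, an energy here is an electronic energy at B3LYP-D3(BJ)/def2-SVP in the gas phase, and a barrier is counted from the complex of the two partners.

On the overall form of the path, the path runs in one stage.

Now a point on the reactant side of the top. What to look at there: the two gaps across which the ring closes, the carbon-carbon one and the nitrogen-carbon one, and the bond order in each. In the calculation, 25% into the stretch of the path in which the bonds change, the electronic energy at B3LYP-D3(BJ)/def2-SVP in the gas phase stands at 21.2 kcal/mol above the complex of the two partners; C6-C2 is 2.36 Å long (bond order 0.19), N9-C7 is 2.38 Å long (0.17).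

Next, where is the top? By the computed profile, the transition state lies at 40% of the stretch of the path in which the bonds change. As a verdict on its position, judged by how far the bond changes have come, the transition state is early.

The two new bonds each have a midpoint of their own change, worth writing down side by side. C6-C2 reaches half of its change at 47% of the stretch of the path in which the bonds change. N9-C7 reaches half of its change at 52% of that stretch.

Then the height. The path's own top corresponds to a barrier in electronic energy above the complex of the two partners at B3LYP-D3(BJ)/def2-SVP in the gas phase that comes to 24.0 kcal/mol. A single-point energy on the same geometries yields a barrier in electronic energy above the complex of the two partners at ωB97M-V/def2-TZVP//B3LYP-D3(BJ)/def2-SVP in the gas phase that comes to 25.9 kcal/mol.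

Last, the product end. What to look at now: the same two distances, with the ring as drawn in the product in mind, and the energy relative to the starting complex. Close to the end of the stretch, 98% into the stretch of the path in which the bonds change, the electronic energy at B3LYP-D3(BJ)/def2-SVP in the gas phase stands at 9.8 kcal/mol below the complex of the two partners; C6-C2 is 1.60 Å long (bond order 0.93), N9-C7 is 1.64 Å long (0.89).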